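The question is what barrier each level of theory gives for the step `Brc1ccc([C@H:8]2[CH2:9][CH:2]=[N:5]2)cc1>>Brc1ccc(/[CH:8]=[N:5]/[CH:2]=[CH2:9])cc1`, and by how much each differs from the level at which the structures were optimised.

C9-C8 breaks, C9-C2 rises to a double bond, N5-C8 rises to a double bond and C2-N5 drops to a single bond. In `Brc1ccc([C@H:8]2[CH2:9][CH:2]=[N:5]2)cc1` the atoms C8, C9, C2 and N5 form a four-membered ring, with the bromophenyl group on C8. In `[CH2:9]=[CH:2]/[N:5]=[CH:8]/c1ccc(Br)cc1` the same atoms form an open chain running C9, C2, N5, C8, and the bromophenyl group is still on C8. As drawn, from left to right, this step is a four-electron ring opening of a 1-azetine.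

The saddle point and the minima on both sides were optimised at B3LYP-D3(BJ)/def2-SVP in the gas phase, and every other level is a single point on those geometries. How high is the barrier at the level of the structures themselves? What do the other levels give, one basis set after another and then with a second functional? What reaction energy goes with each level?

What follows is electronic energy at B3LYP-D3(BJ)/def2-SVP in the gas phase wherever nothing else is named, with each barrier counted from the reactant at its lowest located minimum. For this step the calculation finds a barrier of 25.8 kcal/mol in electronic energy above the reactant at its lowest located minimum at B3LYP-D3(BJ)/def2-SVP in the gas phase. On those geometries, the next level brings a barrier of 26.2 kcal/mol in electronic energy above the reactant at its lowest located minimum at B3LYP/6-31G(d)//B3LYP-D3(BJ)/def2-SVP in the gas phase. With the dispersion term added on that basis set, the result is a barrier of 26.5 kcal/mol in electronic energy above the reactant at its lowest located minimum at B3LYP-D3(BJ)/6-31G(d)//B3LYP-D3(BJ)/def2-SVP in the gas phase. The remaining basis set for this functional gives a barrier of 24.4 kcal/mol in electronic energy above the reactant at its lowest located minimum at B3LYP-D3(BJ)/def2-TZVP//B3LYP-D3(BJ)/def2-SVP in the gas phase. Turning to the second functional, the calculation arrives at a barrier of 29.0 kcal/mol in electronic energy above the reactant at its lowest located minimum at PBE0-D3(BJ)/def2-SVP//B3LYP-D3(BJ)/def2-SVP in the gas phase. Its other basis set gives a barrier of 27.7 kcal/mol in electronic energy above the reactant at its lowest located minimum at PBE0-D3(BJ)/def2-TZVP//B3LYP-D3(BJ)/def2-SVP in the gas phase.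

Now the reaction energies, taken in the same order. The level of the structures assigns the step a reaction energy in electronic energy between the separate, relaxed molecules of the two sides at B3LYP-D3(BJ)/def2-SVP in the gas phase that comes to -15.9 kcal/mol. Next stands a reaction energy in electronic energy between the separate, relaxed molecules of the two sides at B3LYP/6-31G(d)//B3LYP-D3(BJ)/def2-SVP in the gas phase that comes to -15.4 kcal/mol. The dispersion term on that basis set brings a reaction energy in electronic energy between the separate, relaxed molecules of the two sides at B3LYP-D3(BJ)/6-31G(d)//B3LYP-D3(BJ)/def2-SVP in the gas phase that comes to -14.2 kcal/mol. Then comes a reaction energy in electronic energy between the separate, relaxed molecules of the two sides at B3LYP-D3(BJ)/def2-TZVP//B3LYP-D3(BJ)/def2-SVP in the gas phase that comes to -17.0 kcal/mol. The second functional gives a reaction energy in electronic energy between the separate, relaxed molecules of the two sides at PBE0-D3(BJ)/def2-SVP//B3LYP-D3(BJ)/def2-SVP in the gas phase that comes to -10.1 kcal/mol. Its other basis set gives a reaction energy in electronic energy between the separate, relaxed molecules of the two sides at PBE0-D3(BJ)/def2-TZVP//B3LYP-D3(BJ)/def2-SVP in the gas phase that comes to -10.7 kcal/mol.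

How far does each level stand from the level of the structures? To begin with, going from B3LYP-D3(BJ)/def2-SVP to B3LYP/6-31G(d)//B3LYP-D3(BJ)/def2-SVP, in electronic energy in the gas phase, moves the barrier, counted from the reactant at its lowest located minimum, by 0.4 kcal/mol, which counts as about the same. With the dispersion term in place, going from B3LYP-D3(BJ)/def2-SVP to B3LYP-D3(BJ)/6-31G(d)//B3LYP-D3(BJ)/def2-SVP, in electronic energy in the gas phase, moves the barrier, counted from the reactant at its lowest located minimum, by 0.6 kcal/mol, which counts as about the same. For the remaining basis set, going from B3LYP-D3(BJ)/def2-SVP to B3LYP-D3(BJ)/def2-TZVP//B3LYP-D3(BJ)/def2-SVP, in electronic energy in the gas phase, lowers the barrier, counted from the reactant at its lowest located minimum, by 1.5 kcal/mol. Turning to the second functional, going from B3LYP-D3(BJ)/def2-SVP to PBE0-D3(BJ)/def2-SVP//B3LYP-D3(BJ)/def2-SVP, in electronic energy in the gas phase, raises the barrier, counted from the reactant at its lowest located minimum, by 3.2 kcal/mol. Finally, going from B3LYP-D3(BJ)/def2-SVP to PBE0-D3(BJ)/def2-TZVP//B3LYP-D3(BJ)/def2-SVP, in electronic energy in the gas phase, raises the barrier, counted from the reactant at its lowest located minimum, by 1.8 kcal/mol.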